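What has to happen in the tetrazole ring for `C[n:7]1[n:2][n:3][c:4](-c2ccc(Cc3ccccc3)o2)[n:9]1>>C[N-:7][N+:9]#[C:4]c1ccc(Cc2ccccc2)o1.[N:2]#[N:3]` to run, and how high is the barrier?

Start with the bonds. Two bonds break, C4-N3 and N7-N2, and no bond forms between atoms that were apart. Both of them lie in the five-membered ring of `C[n:7]1[n:2][n:3][c:4](-c2ccc(Cc3ccccc3)o2)[n:9]1`, which holds four nitrogens and one carbon. Walk round that ring: N7 is bonded to N2, N2 to N3, N3 to C4, C4 to N9, and N9 back to N7. Cut it at the two breaking bonds and you have two fragments.

One fragment is N2 and N3. Each has lost one ring bond, and each now has only the other as a neighbour. They leave as dinitrogen, `N#N`, drawn with a triple bond. The other fragment is an open chain running from N7 through N9 to C4, and that chain is the backbone of `C[N-:7][N+:9]#[C:4]c1ccc(Cc2ccccc2)o1`. Each of its three atoms ends with two neighbours: N7 has the methyl carbon and N9, N9 has N7 and C4, and C4 has N9 and a carbon of the furan ring. In this product C4-N9 is drawn as a triple bond, N9 bears a formal positive charge and N7 a formal negative one. The reactant as drawn carries no formal charges.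

Outside the ring, the drawn bonds stay as they are. The furan ring is joined to C4 through one of the two carbons next to its oxygen, and the other such carbon bears a benzyl group. What remains to ask is how high the saddle point of this step stands.

Energies are electronic, at B3LYP-D3(BJ)/def2-SVP; the barrier is counted from the minimum at the reactant end of the path; each number in a solvent rests on single points at the gas-phase geometries and is set against the gas phase; 0.5 kcal/mol or less counts as about the same.

The calculation gives this ring opening a barrier of 43.3 kcal/mol in the gas phase.

C4 keeps its bond to the furan ring throughout the step.

The conductor-like model raises the barrier by 3.4 kcal/mol in acetonitrile and raises it by 1.9 kcal/mol in toluene.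

SMD raises the barrier by 4.5 kcal/mol in acetonitrile and raises it by 2.7 kcal/mol in toluene.

The methyl group stays on N7 on both sides of the arrow.

For acetonitrile SMD leaves the barrier 1.1 kcal/mol above the conductor-like model's, the larger of the two gaps between the models.

The charges are IAO charges.

The labelled atoms are the five ring atoms as drawn, N7, N2, N3, C4 and N9, and the bonds that change at them are the five ring bonds: C4-N3 and N7-N2 break, while C4-N9, N2-N3 and N9-N7 gain bond order.

At the transition state the labelled atoms bear 0.50 e less charge, signs aside, than at the reactant end of the path.

Take 100 steps computed alike whose labelled atoms bear over 0.10 e less charge, signs aside, at the transition state: acetonitrile in the conductor-like model lowers the barrier in 31 of them, leaves it about the same in 35 and raises it in 34; this step is among the 34 with the higher barrier; in SMD acetonitrile raises this step's barrier.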